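`C[C:7]1(C)[CH:9]=[C:1](c2ccoc2)[CH:5]=[CH:4][S:3]1`

The one bond that has to break is S3-C7, as you can read from `C[C:7]1(C)[CH:9]=[C:1](c2ccoc2)[CH:5]=[CH:4][S:3]1>>C[C:7](C)=[CH:9]/[C:1](c1ccoc1)=[CH:5]\[CH:4]=[S:3]`. The step drawn here, read from left to right, is a six-electron ring opening of a 2H-thiopyran, in which the bond from sulfur to the saturated ring carbon breaks, to an open-chain thiocarbonyl compound with a cis middle double bond. And which bonds have to be made? No two atoms that stand apart in the reactant become bonded, so the new bonding lies along the existing chain of atoms. Look at the reactant: a six-membered ring runs through S3, C4, C5, C1, C9 and C7, with double bonds at C5-C4 and C9-C1. What sits on these atoms? C7 carries two methyl groups, C1 carries a furan ring, bonded through a carbon that is not next to the ring oxygen, and C4, C5 and C9 carry one hydrogen each. What is new in the product? S3-C4 rises to a double bond, which leaves S3 as a terminal sulfur bonded to C4 alone. C7-C9 rises to a double bond, and C1-C5 rises to a double bond. C9-C1 and C5-C4 each drop to a single bond. Geometries from B3LYP-D3(BJ)/def2-SVP; on them electronic energies in the gas phase, barriers from the reactant at its lowest located minimum. +1.4 kcal/mol: by so much this step's barrier moves from M06-2X/def2-TZVP, 28.2 kcal/mol, to ωB97M-V/def2-TZVP, 29.6 kcal/mol. Computed alike, 290 steps of its class show a median move of +1.2 kcal/mol; the middle eight tenths reach from +0.8 kcal/mol to +1.4 kcal/mol: this step lies at the upper edge of that span. The class's median added to the barrier at M06-2X/def2-TZVP estimates the barrier at ωB97M-V/def2-TZVP for a next step computed alike, 0.4 kcal/mol being the allowance: no fewer than eight of ten counted steps lay within the allowance. Left as they are, this step's two barriers are 1.4 kcal/mol apart; the sum with the median, 29.4 kcal/mol, is 0.2 kcal/mol off, within the allowance. This step belongs to the 290 steps counted.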